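I have one drawn reaction to start from: `CC(=O)[CH:9]=[N+:3]=[N-:4].CC(C)OC[C:1]#[CH:8]>>CC(=O)[C@@H:9]1[N:3]=[N:4][CH:8]=[C:1]1COC(C)C`. Two bonds have to form, C9-C1 and N4-C8. Nothing leaves. C9-N3 drops to a single bond. C1-C8 drops to a double bond, and C8 keeps its hydrogen. N3 and N4 stay bonded to each other as drawn. The atoms C9, N3, N4, C8 and C1 close one ring of five atoms, and both new bonds lie in it. I commit to that frame for all six members.

Now the partners. One is the same throughout: `CC(=O)[CH:9]=[N+:3]=[N-:4]`, with a carbonyl group on C9. The other one changes. In the isopropoxy member it is `[CH:8]#[C:1]COC(C)C`. In every member the triple bond stands at the end of the chain, with C8 as the terminal carbon and C1 next to it. A methylene hangs on C1, and the variation begins there. So the change sits outside the ring that forms.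

I sort the members by what the drawing puts on that methylene. Four carry a benzene ring directly. The pentafluorophenyl member is `C#CCc1c(F)c(F)c(F)c(F)c1F`, with five fluorines on the ring. The 4-fluorophenyl member is `C#CCc1ccc(F)cc1`, with one fluorine on the ring carbon opposite the methylene. The 2-chlorophenyl member is `C#CCc1ccccc1Cl`, with its chlorine on the ring carbon next to the one bearing the methylene. The 4-(trifluoromethyl)phenyl member is `C#CCc1ccc(C(F)(F)F)cc1`, with the trifluoromethyl group opposite the methylene. The benzyl member, `C#CCCc1ccccc1`, has a bare ring set back by a second methylene. The isopropoxy member stands alone, with an oxygen on the methylene and no ring at all.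

That is all I can read from the structures. Two questions are open. How high is the climb from the complex to the transition state? What else changes from member to member along with it?

Time for energies. Unless something else is named, an energy here is an electronic energy at ωB97M-V/def2-TZVP on geometries from B3LYP-D3(BJ)/def2-SVP in the gas phase and a barrier is counted from the complex of the two partners. I start with the oxygen on the methylene against the five fluorines on the ring: the barrier in electronic energy above the complex of the two partners at ωB97M-V/def2-TZVP//B3LYP-D3(BJ)/def2-SVP in the gas phase for the isopropoxy member, 23.4 kcal/mol, is lower than that for the pentafluorophenyl member, 25.6 kcal/mol. Now the two rings with one halogen each: the barrier in electronic energy above the complex of the two partners at ωB97M-V/def2-TZVP//B3LYP-D3(BJ)/def2-SVP in the gas phase for the 4-fluorophenyl member, 24.5 kcal/mol, and that for the 2-chlorophenyl member, 24.5 kcal/mol, are about the same. The remaining pair is the ring with the trifluoromethyl group and the ring set back by a second methylene: the barrier in electronic energy above the complex of the two partners at ωB97M-V/def2-TZVP//B3LYP-D3(BJ)/def2-SVP in the gas phase for the 4-(trifluoromethyl)phenyl member, 24.7 kcal/mol, and that for the benzyl member, 24.3 kcal/mol, are about the same. I now have a range of 2.2 kcal/mol between the lowest and the highest value of the barrier in electronic energy above the complex of the two partners at ωB97M-V/def2-TZVP//B3LYP-D3(BJ)/def2-SVP in the gas phase in the series. Beside it I put a range of 2.4 kcal/mol between the lowest and the highest value of the barrier in electronic energy above the complex of the two partners at B3LYP-D3(BJ)/def2-SVP in the gas phase in the series.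

I take the other quantities one at a time. What about the far end of the path, where the ring is closed?

Closing the ring gives a reaction energy for the isopropoxy member of -44.4 kcal/mol in electronic energy between the minima at the two ends of the path at ωB97M-V/def2-TZVP//B3LYP-D3(BJ)/def2-SVP in the gas phase. Next I write down a reaction energy for the pentafluorophenyl member of -43.3 kcal/mol in electronic energy between the minima at the two ends of the path at ωB97M-V/def2-TZVP//B3LYP-D3(BJ)/def2-SVP in the gas phase. For the next ring I note a reaction energy for the 4-fluorophenyl member of -43.4 kcal/mol in electronic energy between the minima at the two ends of the path at ωB97M-V/def2-TZVP//B3LYP-D3(BJ)/def2-SVP in the gas phase. Then comes a reaction energy for the 2-chlorophenyl member of -43.5 kcal/mol in electronic energy between the minima at the two ends of the path at ωB97M-V/def2-TZVP//B3LYP-D3(BJ)/def2-SVP in the gas phase. After that stands a reaction energy for the 4-(trifluoromethyl)phenyl member of -43.1 kcal/mol in electronic energy between the minima at the two ends of the path at ωB97M-V/def2-TZVP//B3LYP-D3(BJ)/def2-SVP in the gas phase. I finish this list with a reaction energy for the benzyl member of -43.4 kcal/mol in electronic energy between the minima at the two ends of the path at ωB97M-V/def2-TZVP//B3LYP-D3(BJ)/def2-SVP in the gas phase.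

Now the saddle point itself. How long are the two forming bonds there? The optimised structures show lengths of 2.28 Å for C9-C1 and 2.18 Å for N4-C8 at the transition state of the isopropoxy member, and also lengths of 2.32 Å for C9-C1 and 2.14 Å for N4-C8 at the transition state of the pentafluorophenyl member. I set lengths of 2.27 Å for C9-C1 and 2.18 Å for N4-C8 at the transition state of the 4-fluorophenyl member next to lengths of 2.30 Å for C9-C1 and 2.17 Å for N4-C8 at the transition state of the 2-chlorophenyl member. The remaining two are lengths of 2.27 Å for C9-C1 and 2.18 Å for N4-C8 at the transition state of the 4-(trifluoromethyl)phenyl member and lengths of 2.28 Å for C9-C1 and 2.18 Å for N4-C8 at the transition state of the benzyl member.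

Lengths give me distances. I also want to know how far the bonding has moved. Bond orders are Wiberg bond orders in the IAO basis, at B3LYP-D3(BJ)/def2-SVP. The transition state is early in all six members. I take three members with different groups on the methylene. The two forming bonds have made 29% of their change in bond order on average at the transition state of the isopropoxy member. The two forming bonds have made 30% of their change in bond order on average at the transition state of the pentafluorophenyl member. The two forming bonds have made 28% of their change in bond order on average at the transition state of the 2-chlorophenyl member.

One question stays open: how evenly do C9-C1 and N4-C8 change? I check the pentafluorophenyl member. Its saddle point carries a synchronicity of 0.99 at the transition state of the pentafluorophenyl member. At the transition state of the pentafluorophenyl member, C9-C1 and N4-C8 are about equally far along. And the ring with the chlorine? There I find a synchronicity of 0.99 at the transition state of the 2-chlorophenyl member. N4-C8 and C9-C1 are about equally far along at the transition state of the 2-chlorophenyl member.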